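Let us begin with what the forecaster could see and what it could not: no number of the calculation, only the structures, the bonds that change, the level and the medium. Everything we say at the start comes from the drawing, so we put the step on the board: `CC(C)c1ccc([C:8]2=[CH:2][C:1](=[O:5])[C:7](=[O:6])[O:3]2)cc1>>CC(C)c1ccc([C:8]([CH:2]=[C:1]=[O:5])=[O:3])cc1.[C-:7]#[O+:6]`. As drawn, from left to right, this step is a loss of carbon monoxide from a furan-2,3-dione to an alpha-oxoketene.

We read the drawing slowly. The reactant holds a five-membered ring. Going round it we meet C8, C2, C1, C7 and O3, with O5 on C1, O6 on C7 and the isopropylphenyl ring on C8. Two bonds break, O3-C7 and C7-C1, and that frees C7 with O6 as carbon monoxide. In the remaining chain, O3-C8 rises to a double bond, C2-C8 drops to a single bond and C1-C2 rises to a double bond, while in the departing unit C7-O6 rises to a triple bond.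

Now the reasoning from these structures. The forecaster reasoned that C7-C1 would be long and weak, with a carbonyl carbon at each end. It expected that bond to stretch furthest. The forecaster argued that O3-C7 would carry some double-bond character and would stay elongated but still bonded at the transition state. The forecaster judged that the aryl group on C8 would stabilise the new carbonyl at C8 and would lower the barrier. It expected a central transition state, since the fragments should be strongly stabilised once formed.

We turn to the calculation and take the path as a whole. The path has a single stage. Its summit is a saddle point with a single imaginary frequency of 256i cm-1.

We stand at that summit and look at the two bonds around C7. Take the oxygen side. The calculation has O3-C7 measuring 1.39 Å at the reactant end of the path and then O3-C7 measuring 2.07 Å at the transition state. The forecast of 1.72 Å for O3-C7 is 0.35 Å shorter than the calculated value. On the carbon side, the path opens with C7-C1 measuring 1.56 Å at the reactant end of the path and comes to C7-C1 measuring 2.09 Å at the transition state. The forecast of 2.05 Å for C7-C1 is 0.04 Å shorter than the calculated value and counts as a hit. But the guess that C7-C1 would stretch furthest does not hold: O3-C7 lengthens more on the way to the transition state.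

We want bond orders now. The bond orders are of Wiberg's kind, in the IAO basis and the charges are IAO charges, at B3LYP-D3(BJ)/def2-SVP. With that settled, how far has each bond come? The breaking pair stands at an O3-C7 bond order of 0.25 at the transition state and a C7-C1 bond order of 0.35. The remaining chain shows an O3-C8 bond order of 1.55, a C1-C2 bond order of 1.46 and a C2-C8 bond order of 1.19. The departing unit has a C7-O6 bond order of 2.39, and the ketene end has a C1-O5 bond order of 1.95.

Charges move as well. The departing carbon C7 goes from 0.47 e on C7 at the reactant end of the path to 0.27 e on C7 at the transition state. The ring oxygen O3 goes from -0.32 e on O3 at the reactant end of the path to -0.42 e on O3 at the transition state.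

Counted as progress, O3-C7 has covered 75% of the way to its product bond order, and C7-C1 has covered 60% of the way to its product bond order. In the motion across the summit, O3-C7 makes up 35% of the stretching of the two breaking bonds in the imaginary mode, and C7-C1 makes up 65% of the stretching of the two breaking bonds in the imaginary mode. The breaking pair carries a synchronicity of 0.89 at the transition state. On average the two breaking bonds stand at 68% of their change in bond order at the transition state. The blind forecast that the transition state would be central does not hold: the saddle point is late.

That leaves the energy. Energies are given in electronic energy at ωB97M-V/def2-TZVP//B3LYP-D3(BJ)/def2-SVP in the gas phase, unless something else is named, and a barrier is counted from the minimum at the reactant end of the path. For the step as a whole, the calculation arrives at a reaction energy in electronic energy between the minima at the two ends of the path at ωB97M-V/def2-TZVP//B3LYP-D3(BJ)/def2-SVP in the gas phase that comes to 12.8 kcal/mol. Getting over the saddle point takes a 28.4 kcal/mol barrier in electronic energy above the minimum at the reactant end of the path at ωB97M-V/def2-TZVP//B3LYP-D3(BJ)/def2-SVP in the gas phase. The blind forecast of 31.0 kcal/mol for the barrier in electronic energy above the minimum at the reactant end of the path at ωB97M-V/def2-TZVP//B3LYP-D3(BJ)/def2-SVP in the gas phase lies 2.6 kcal/mol over the calculated value.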